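Consider what a forecaster had in hand for this step. It was shown the structures, the bonds that change, the level, the medium and what was asked. It saw no energy, no length and no charge from the calculation.

The step as drawn is `C[C:2]1=[C:3](C(F)F)[CH2:9]S[CH2:7]1>>C[c:2]1[c:3](C(F)F)[cH:9]s[cH:7]1.[H][H]`. As drawn, from left to right, this step is a loss of dihydrogen from a five-membered ring (a 1,4-elimination across the ring). The reactant `C[C:2]1=[C:3](C(F)F)[CH2:9]S[CH2:7]1` is a ring of five atoms: C2, C3, C9, sulfur and C7. A double bond joins C2 and C3; C2 carries the methyl group and C3 the difluoromethyl group. C9 and C7 flank the sulfur, and each carries one of the two hydrogens that react, H9 on C9 and H7 on C7. H9-C9 and C7-H7 break, and H9-H7 forms. The products are `Cc1cscc1C(F)F`, whose ring keeps the same two groups, and `[H][H]`. What the drawing leaves open is how high the barrier stands and how long the changing bonds are at the saddle point.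

The forecaster reasoned that the step should be costly because two strong carbon-hydrogen bonds would have to break in one act. It thought that the new hydrogen-hydrogen bond would form only partially at the saddle point. The forecaster expected the aromatization of the ring to pull the barrier down. The forecaster mistakenly judged the methyl and difluoromethyl groups to be remote from the reacting atoms, when in fact they sit on C2 and C3, whose double bond takes part in the step. It expected them to shift the barrier in opposite directions and to leave it close to that of the parent ring. It expected H9-C9 to be stretched well beyond its normal length at the saddle point. The forecaster expected H9-H7 to be already short there, so that the two hydrogens would be substantially bonded to each other while still attached to carbon. It reasoned that bond breaking and bond forming would both be roughly half done. The forecaster pictured the ring as only partly developed and the transition state as central between reactant and product.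

The calculation can now be taken item by item, beginning with the energies. The setting, unless another is named: electronic energy, ωB97M-V/def2-TZVP//B3LYP-D3(BJ)/def2-SVP, the gas phase, with a barrier measured from the reactant at its lowest located minimum. The question of the medium can be dealt with at the outset. At B3LYP-D3(BJ)/def2-SVP, in electronic energy, the SMD (solvation model based on density) continuum model of toluene in place of the gas phase moves the barrier, counted from the reactant at its lowest located minimum, by 0.9 kcal/mol: the two values count as about the same. At B3LYP-D3(BJ)/def2-SVP, in electronic energy, the SMD (solvation model based on density) continuum model of acetonitrile in place of the gas phase raises the barrier, counted from the reactant at its lowest located minimum, by 1.2 kcal/mol. As for the height of the barrier, with the saddle point and the minima on both sides kept as optimised at B3LYP-D3(BJ)/def2-SVP, the barrier in electronic energy above the reactant at its lowest located minimum in the gas phase comes to 61.1 kcal/mol at B3LYP-D3(BJ)/def2-SVP, 65.3 kcal/mol at B3LYP-D3(BJ)/6-31G(d), 65.4 kcal/mol at M06-2X/def2-TZVP, 66.2 kcal/mol at ωB97X-D/def2-TZVP and 64.3 kcal/mol at ωB97M-V/def2-TZVP. The blind forecast of 43.0 kcal/mol for the barrier in electronic energy above the reactant at its lowest located minimum at ωB97M-V/def2-TZVP//B3LYP-D3(BJ)/def2-SVP in the gas phase came out 21.3 kcal/mol too low. For the step from end to end, the calculation assigns a reaction energy of 16.3 kcal/mol between the separate, relaxed molecules of the two sides, in electronic energy at ωB97M-V/def2-TZVP//B3LYP-D3(BJ)/def2-SVP in the gas phase.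

The discussion now moves from energies to geometry, starting with the bond that forms. The dihydrogen molecule has H9-H7 measuring 0.76 Å at the product end of the path, and the optimised transition state has H9-H7 measuring 1.03 Å at the transition state. The forecast of 1.05 Å for H9-H7 came out 0.02 Å too long, which counts as a hit. On one side of the sulfur the reactant has H9-C9 measuring 1.10 Å at the reactant end of the path, and the transition state has H9-C9 measuring 1.53 Å at the transition state. The forecast of 1.45 Å for H9-C9 came out 0.08 Å too short, which counts as a hit. On the other side of the sulfur the reactant has C7-H7 measuring 1.10 Å at the reactant end of the path, and the transition state has C7-H7 measuring 1.54 Å at the transition state. H9-C9 at the transition state, 1.53 Å, and C7-H7, 1.54 Å, are about the same.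

The same structure can be read a second way. By bond order is meant the Wiberg bond order in the IAO basis, by charge the IAO charge, at B3LYP-D3(BJ)/def2-SVP. For the three bonds drawn as forming or breaking, the transition state has H9-H7 with a bond order of 0.44 at the transition state, H9-C9 with a bond order of 0.45 and C7-H7 with a bond order of 0.45. The bond order of H9-C9 at the transition state, 0.45, and that of C7-H7, 0.45, are about the same. Within the ring, the transition state has C9-C3 with a bond order of 1.25 at the transition state, C2-C7 with a bond order of 1.26 and C3-C2 with a bond order of 1.53.

The charges on the two carbons and their hydrogens come next, each set beside its value in the reactant. The hydrogen on C9 carries a charge of 0.15 e on H9 at the reactant end of the path and a charge of 0.01 e on H9 at the transition state. Its partner on C7 carries a charge of 0.14 e on H7 at the reactant end of the path and a charge of 0.01 e on H7 at the transition state. The ring carbon bearing H9 shows a charge of -0.32 e on C9 at the reactant end of the path and a charge of -0.26 e on C9 at the transition state. The ring carbon bearing H7 shows a charge of -0.32 e on C7 at the reactant end of the path and a charge of -0.28 e on C7 at the transition state.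

The look of the transition state is the remaining question. H9-H7 has covered 45% of the way to its product bond order, and H9-C9 has covered 52% of the way to its product bond order. C7-H7 has covered 52% of the way to its product bond order. The three forming and breaking bonds have made 49% of their change in bond order on average, with a synchronicity of 0.95 at the transition state. C7-H7 and H9-C9 are about equally far along at the transition state, and along the path C7-H7 and H9-C9 change together. The path runs in one stage. The blind forecast that the transition state would be central holds: the transition state is central.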